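In which ring of atoms do the bonds change in `C=[C:5]=[CH:8][CH:9](O)[CH2:4][CH3:2]>>[CH2:2]=[CH2:4].C=[CH:5]/[CH:8]=[CH:9]/O`? At the saddle point the reacting atoms form a ring of six: H2, C2, C4, C9, C8 and C5. Sorted by what happens to the bonds, this step stands with steps that start from one molecule, from two public data sets, recomputed at one level, in which likewise a carbon-hydrogen bond forms, a carbon-carbon bond breaks, a carbon-hydrogen bond breaks, two carbon-carbon single bonds become double bonds and a carbon-carbon double bond becomes a single bond. Membership goes by the changing bonds and by which of them share an atom, not by what else the molecule bears; the largest member has 10 non-hydrogen atoms.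

What is the starting molecule? It is an open chain of six carbons. A terminal methylene carbon is doubly bonded to C5, and C5 is doubly bonded to C8, which gives C5 two double bonds and no hydrogen. C8 carries one hydrogen. C9 carries one hydrogen and the hydroxyl group, and it is singly bonded to both C8 and C4. C4 is a methylene carbon, C2 is the methyl carbon at the end of the chain, and H2 is one of the three hydrogens on C2.

Which bonds change? C2-H2 breaks and C5-H2 forms, which hands H2 across the ring from the methyl carbon to C5. C4-C9 breaks, and this parts the chain into two fragments. C4-C2 rises to a double bond, C9-C8 rises to a double bond, and C5-C8 drops to a single bond.

What is new in the products? C2 and C4 make up ethene, `[CH2:2]=[CH2:4]`. The other fragment is `C=[CH:5]/[CH:8]=[CH:9]/O`: C5 now bears the former H2, and the hydroxyl group and C5 stand trans across the new C9-C8 double bond.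

The two barriers told here count from the minimum at the reactant end of the path; in this class one molecule passes through the saddle point; all at B3LYP-D3(BJ)/def2-SVP, geometries and harmonic frequencies too, as an ideal gas at 298.15 K and 1 atm. From electronic to Gibbs free energy a barrier adds three changes: zero-point energy, thermal enthalpy, and entropy times minus the temperature. -2.8 kcal/mol: that is the correction of this step, whose barrier is 50.7 kcal/mol in electronic energy and 47.9 kcal/mol in free energy. 41 of this class's steps give a median correction of -3.9 kcal/mol; their middle four fifths span -5.4 kcal/mol to -2.7 kcal/mol; the step told here lies inside that range. A margin of 1.5 kcal/mol around the electronic barrier less 3.9 kcal/mol took in at least four in five of these steps: keep it for a further step. Checked on this step itself: 46.8 kcal/mol from the rule, 47.9 kcal/mol from the calculation, a distance of 1.1 kcal/mol, inside the margin. With the geometries unchanged, a better level, ωB97M-V/def2-TZVP, gives this step an electronic barrier of 58.6 kcal/mol.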